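In `[H]/[N:9]=[C:4](\C)[C:7](=[O:2])[NH:5]O>>C[C:4]([NH:9][NH:5]O)=[C:7]=[O:2]`, the imine carbon C4 carries a methyl group and the carbonyl carbon C7, the imine nitrogen N9 carries one hydrogen, and C7 holds the carbonyl oxygen O2 and the nitrogen N5, on which sit one hydrogen and a hydroxyl group. Sorted by what happens to the bonds, this step stands with steps that start from one molecule, from a public data set, recomputed alike, in which likewise a nitrogen-nitrogen bond forms, a carbon-nitrogen bond breaks, a carbon-carbon single bond becomes a double bond and a carbon-nitrogen double bond becomes a single bond. The sorting looks at the changing bonds and at which of them share an atom, at nothing beyond in the molecule; the members hold up to 9 non-hydrogen atoms. The reactant is one open-chain molecule: an imine joined through its carbon to the carbonyl of an amide whose nitrogen bears the hydroxyl group. The reacting atoms lie along the chain N9, C4, C7, N5, with O2 on C7. N5 changes partner: the N5-C7 bond breaks and the N5-N9 bond forms. In the same step C7-C4 rises to a double bond and C4-N9 drops to a single bond. At the saddle point four of the five labelled atoms form a ring, and the fifth lies outside it. The product is a ketene, with C7 doubly bonded to both C4 and O2, and its new chain runs from C4 through N9 to N5, where each nitrogen bears one hydrogen and the hydroxyl group ends the chain. Electronic energies in the gas phase, barriers from the minimum at the reactant end of the path; both levels on geometries from B3LYP-D3(BJ)/def2-SVP. -1.4 kcal/mol: by so much this step's barrier moves from M06-2X/def2-TZVP, 89.5 kcal/mol, to ωB97M-V/def2-TZVP, 88.1 kcal/mol. Eight of ten of the 67 steps of its class computed alike show a move between -2.2 kcal/mol and -0.8 kcal/mol, with a median of -1.4 kcal/mol: this step lies inside that span. Take the barrier at M06-2X/def2-TZVP of a next step computed alike and add the median of its class; the barrier at ωB97M-V/def2-TZVP should lie within 0.8 kcal/mol of that: of the steps counted, eight of ten or more bear that out. Two distances for this step: 1.4 kcal/mol between its barriers at M06-2X/def2-TZVP and at ωB97M-V/def2-TZVP as they stand, 0.0 kcal/mol once the median is added (88.1 kcal/mol): the latter is within the allowance. The 67 steps counted include this step.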